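The bonds of this step change within a ring of six reacting atoms at the saddle point, exo in shape, and the reaction as drawn is `N#C[C:3]([CH:9]=[CH2:1])=[CH2:2].C[C:8](c1ccco1)=[S:4]>>C[C@@:8]1(c2ccco2)[CH2:2][C:3](C#N)=[CH:9][CH2:1][S:4]1`. The step drawn here, read from left to right, is a hetero-Diels-Alder reaction of a diene with a thiocarbonyl compound. The diene is `[CH2:1]=[CH:9][C:3](=[CH2:2])C#N`, a chain of four carbons in the sequence C2, C3, C9, C1, with double bonds at C2-C3 and C9-C1. Its ends, C2 and C1, are both methylene carbons; the inner carbon C3 carries a cyano group, and C9 carries a hydrogen. The thiocarbonyl compound is `C[C:8](=[S:4])c1ccco1`, a thioketone whose carbon C8 is doubly bonded to S4 and bears a methyl group and a furan ring, attached through the ring carbon next to the furan oxygen. Two bonds form: C2-C8 joins the methylene end beside the cyano-bearing carbon to the thiocarbonyl carbon, and C1-S4 joins the other methylene end to sulfur. C8-S4 drops to a single bond, C2-C3 and C9-C1 each drop to a single bond, and C3-C9 rises to a double bond. The product `C[C@@:8]1(c2ccco2)[CH2:2][C:3](C#N)=[CH:9][CH2:1][S:4]1` has a new six-membered ring holding one sulfur atom, in which C8 now bears the methyl group, the furan ring, S4 and C2, with the configuration as drawn. B3LYP-D3(BJ)/def2-SVP for energies, geometries and harmonic frequencies alike, ideal gases at 298.15 K and 1 atm each; in this class two molecules meet at the saddle point, and barriers count from the separated molecules. A free energy of activation holds more than the electronic barrier: the changes in zero-point energy and thermal enthalpy, and the entropy change times minus the temperature. This step shows 7.9 kcal/mol as electronic barrier and 22.1 kcal/mol in free energy, hence a correction of +14.2 kcal/mol. At the saddle point the two partners travel and tumble as one body; the free motion that is lost shows in the entropy term, +13.6 kcal/mol by itself. 148 of this class's steps give a median correction of +14.7 kcal/mol; their middle four fifths span +13.8 kcal/mol to +15.8 kcal/mol; the step told here lies inside that range. Expect a further step's barrier in free energy to be its electronic barrier plus 14.7 kcal/mol, with a margin of 1.1 kcal/mol, as in at least four of five counted steps of the class. On this step the rule predicts 22.6 kcal/mol, the calculation finds 22.1 kcal/mol, 0.5 kcal/mol away, inside the margin.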